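`Fc1c(F)c(F)c([C:1]#[N+:8][CH2-:9])c(F)c1F.CC[C:6](C(F)(F)F)=[O:5]`

Start with what hangs on the reacting atoms: a pentafluorophenyl ring sits on C1 of one molecule, and an ethyl group and a trifluoromethyl group sit on the carbonyl carbon C6 of the other: `Fc1c(F)c(F)c([C:1]#[N+:8][CH2-:9])c(F)c1F.CC[C:6](C(F)(F)F)=[O:5]>>CC[C@:6]1(C(F)(F)F)[C:1](c2c(F)c(F)c(F)c(F)c2F)=[N:8][CH2:9][O:5]1`. The step drawn here, read from left to right, is a 1,3-dipolar cycloaddition of a nitrile ylide to a carbonyl group.

The ylide, `[CH2-:9][N+:8]#[C:1]c1c(F)c(F)c(F)c(F)c1F`, has a three-atom reacting unit. C1 carries the aryl ring and is triple-bonded to N8, which bears a formal plus charge. N8 is joined by a single bond to C9, a methylene end with two hydrogens and a formal minus charge. The other molecule, `CC[C:6](=[O:5])C(F)(F)F`, is a ketone, with the carbonyl oxygen O5 double-bonded to C6, and it has no formal charge. The product, `CC[C@@:6]1(C(F)(F)F)[O:5][CH2:9][N:8]=[C:1]1c1c(F)c(F)c(F)c(F)c1F`, is one neutral molecule with a five-membered ring built from O5, C6, C1, N8 and C9.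

Two bonds are new on the product side. C1-C6 forms, joining the ylide carbon that carries the aryl ring to the carbonyl carbon. C9-O5 forms, joining the methylene end to the carbonyl oxygen. No atom leaves either molecule in this step. C6-O5 drops to a single bond. The carbon-nitrogen triple bond of the ylide appears in the ring as a carbon-nitrogen double bond. C6 carries four different groups in the product: the ethyl group, the trifluoromethyl group, O5 and C1, and the drawing fixes one configuration at it.

Both levels are run on one set of geometries, from B3LYP-D3(BJ)/def2-SVP; all energies are electronic energies in the gas phase; reaction energies are differences between the separate, relaxed molecules of the two sides. At B3LYP-D3(BJ)/def2-SVP this step's reaction energy is -57.3 kcal/mol; at ωB97M-V/def2-TZVP it is -62.8 kcal/mol: the reaction energy shifts by -5.5 kcal/mol. Over 66 counted steps of this class, shifts run from -6.5 kcal/mol to -4.6 kcal/mol in eight cases of ten, with a median of -5.9 kcal/mol; this step, not one of those counted, lies inside that span. As to a further step of the class, the reaction energy at ωB97M-V/def2-TZVP is estimated as the one at B3LYP-D3(BJ)/def2-SVP less 5.9 kcal/mol, give or take 1.3 kcal/mol, as far as that span reaches from the median; such a margin covers the move from one level to the other and says nothing of the error left at the second. Worked on this step, -57.3 kcal/mol less 5.9 kcal/mol makes -63.2 kcal/mol; the value computed at ωB97M-V/def2-TZVP is -62.8 kcal/mol; the two values lie 0.4 kcal/mol apart, inside the margin; taken over unchanged, the value at B3LYP-D3(BJ)/def2-SVP would lie 5.5 kcal/mol from the one at ωB97M-V/def2-TZVP.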